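What the forecaster could see: the structures, the bonds that change, the level and the medium. What it could not see: any number from the calculation. The step as drawn:

`O=C(NCc1cccc(C(F)(F)F)c1)c1cnn(-c2ccc(Cl)cc2)c1C[OH:2].Cn1cc[n+:6]([C:3](C)=O)c1.CC(=O)[O-:9]>>C[C:3](=O)[O:2]Cc1c(C(=O)NCc2cccc(C(F)(F)F)c2)cnn1-c1ccc(Cl)cc1.CC(=O)[OH:9].Cn1cc[n:6]c1`

The drawing shows an acyl transfer from an acyl imidazolium ion to an alcohol, with a carboxylate taking the proton.

Reading the labels, O2 is the hydroxyl oxygen of the substrate and carries H2. C3 is the acetyl carbon of the acetyl methylimidazolium, bonded to the ring nitrogen N6, and that ring bears a formal positive charge. O9 is an oxygen of the acetate, which bears a negative charge. O2-C3 and H2-O9 form; C3-N6 and O2-H2 break.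

The forecaster reasoned that acetate should be a very strong base. It reasoned that the acyl group on the charged ring should be a very good electrophile, with the neutral ring as an excellent leaving group. The forecaster judged that both should favour a low barrier. Against this, the forecaster expected a tight ion pair in the reactants, and it expected part of that charge attraction to be lost as the acetate is drawn toward the proton. It concluded with a single figure for the barrier.

For the proton, the forecaster reasoned that an alkoxide would be a stronger base than acetate, so that H2 should stay on O2 until O2 is substantially bonded to C3. It expected O2 to become much more acidic once that bonding develops, and it expected the proton to move readily. The forecaster pictured the proton past the midpoint and closer to acetate at the transition state, and it guessed one length each for H2-O9 and O2-H2.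

Now the calculation. The source of energies and structures is a neural network potential named OrbMol v2. The potential was built to copy ωB97M-V with def2-TZVPD. The electronic energies were corrected by a small network taught on like steps at the potential's target DFT level. Gas-phase electronic energy is meant, measured from the path's first minimum; at the reactant end the molecules lie together as a single complex.

The climb comes out as a 9.9 kcal/mol barrier. The blind forecast of 13.0 kcal/mol for the barrier lay 3.1 kcal/mol too high. For the whole step there is a reaction energy of -9.6 kcal/mol from start to end of the path, the products lying together as one complex. The start is one located arrangement of the partners, in one conformer, which need not be the lowest.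

Next, the acetyl carbon. The optimised structures have O2-C3 measuring 2.08 Å in the transition structure and an O2-C3 distance of 1.38 Å at the path's product end. On the leaving side there is a C3-N6 distance of 1.45 Å at the reactant end and a C3-N6 distance of 1.50 Å at the saddle. Bond orders are Wiberg values, from GFN2-xTB. Those two bonds carry O2-C3 with a bond order of 0.27 at the transition state and C3-N6 with a bond order of 0.85.

Now the proton, H2. Its two bonds carry O2-H2 with a bond order of 0.28 and H2-O9 with a bond order of 0.56. So H2 has mostly left O2 while O2-C3 is still weak, earlier in that bond's formation than the forecaster expected. The hydroxyl group shows O2-H2 measuring 1.01 Å at the reactant end and an O2-H2 distance of 1.33 Å in the transition state. The forecast of 1.29 Å for O2-H2 ended up 0.04 Å too short. For the acetate oxygen, the computed structures have H2-O9 measuring 0.98 Å at the product end of the path and an H2-O9 distance of 1.11 Å in the transition structure. The forecast of 1.14 Å for H2-O9 came out 0.03 Å too long. Zero-point energy is missing from the electronic energies, while a hydrogen moves in this step. Not drawn is a hydrogen bond at the start, from a hydrogen on nitrogen of the substrate to a carboxylate oxygen of the acetate. A hydrogen bond that is not drawn joins a hydrogen on nitrogen of the substrate to O2 at the transition state. The path ends with the imidazole off the carbon, and a shallow adduct in between cannot be ruled out at the reference level.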